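Which bonds change in the step `C[C@@H:8]1[CH:7]=[C:2](c2ccncc2)[CH2:9][N:5]=[N:4]1>>C/[CH:8]=[CH:7]/[C:2](c1ccncc1)=[CH2:9].[N:5]#[N:4]`, and how high is its barrier?

Two bonds have to be broken, C8-N4 and C9-N5, and no new bond has to be made between atoms that are apart in the reactant. The step drawn here, read from left to right, is a retro-Diels-Alder loss of dinitrogen from a 3,6-dihydropyridazine to a diene. The reactant `C[C@@H:8]1[CH:7]=[C:2](c2ccncc2)[CH2:9][N:5]=[N:4]1` is a six-membered ring with two adjacent nitrogen atoms and one carbon-carbon double bond. Its ring runs C8, C7, C2, C9, N5, N4 and back to C8; N5 and N4 share the nitrogen-nitrogen double bond, and C7 and C2 share the carbon-carbon one. C8 is a stereocentre and bears a methyl group and one hydrogen. C7 bears one hydrogen. C2 bears a pyridine ring, joined through the ring carbon opposite the pyridine nitrogen, and C9 is a methylene carbon. N5 and N4 bear no hydrogen and no substituent. The pyridine ring takes part in none of the bond changes.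

When C8-N4 and C9-N5 break, the ring opens at both carbon-nitrogen links, and N5 and N4 leave as one molecule, `[N:5]#[N:4]`, in which N5-N4 rises to a triple bond. In the carbon skeleton, C8-C7 rises to a double bond, C2-C9 rises to a double bond, and C7-C2 drops to a single bond. The new open-chain diene `[CH2:9]=[C:2](/[CH:7]=[CH:8]/C)c1ccncc1` has a terminal methylene at C9, and C8 is no longer a stereocentre: its methyl group and C2 are drawn trans across the new C8-C7 double bond.

Gas phase, electronic energies, barriers from the reactant at its lowest located minimum; the geometries come from B3LYP-D3(BJ)/def2-SVP. Between B3LYP-D3(BJ)/def2-SVP and B3LYP-D3(BJ)/def2-TZVP this step's barrier moves by -1.6 kcal/mol: from 9.3 kcal/mol to 7.7 kcal/mol. Over 326 steps of the class, computed alike, that change has a median of -1.7 kcal/mol; its middle eight tenths run from -2.0 kcal/mol to -1.2 kcal/mol: this step lies inside that span. What to allow for on a next step of this class computed alike: 0.5 kcal/mol around the barrier at B3LYP-D3(BJ)/def2-SVP with the class's median added, as in eight of ten or more of these steps. This step's own sum, 7.6 kcal/mol, misses its barrier at B3LYP-D3(BJ)/def2-TZVP by 0.1 kcal/mol: within the allowance.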